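Let us put the bonds up on the board: in `C[Se@:6](=[O:9])[C@:4]1(C#N)CCCCC[CH2:1]1>>C[Se:6][OH:9].N#C[C:4]1=[CH:1]CCCCC1`, H1-O9 forms, H1-C1 breaks and C4-Se6 breaks. As drawn, from left to right, this step is a selenoxide syn elimination.

We read the left side with care. We have a seven-membered carbon ring, and C4 in that ring carries two groups, a cyano group and the selenium atom Se6. Se6 in turn bears a methyl group and is doubly bonded to O9. C1 is the ring neighbour of C4, and H1 is bonded to C1. The other five ring carbons stay out of the drawn changes.

On the right we have two molecules. One is `C[Se:6][OH:9]`, where Se6 keeps its methyl group and O9 now holds the former H1. The other is `N#C[C:4]1=[CH:1]CCCCC1`, with the ring still seven-membered and the cyano group still on C4. The drawing also shows that C1-C4 rises to a double bond and Se6-O9 drops to a single bond. So H1 passes from C1 to O9, and Se6 parts from C4 in the same step. H1, C1, C4, Se6 and O9 are the reacting atoms, and at the transition state they form a ring of five atoms. The path has a single stage.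

Before we walk along the path, we fix our terms. Energies are given in electronic energy at B3LYP-D3(BJ)/def2-SVP in the gas phase and a barrier is counted from the minimum at the reactant end of the path, unless something else is named. Charges are IAO charges and bond orders are Wiberg bond orders in the IAO basis.

We set off with our eyes on H1, on O9 and on C4-Se6. 3% of the way along the stretch of the path in which the bonds change, the electronic energy at B3LYP-D3(BJ)/def2-SVP in the gas phase lies 2.8 kcal/mol above the minimum at the reactant end of the path; H1-O9 measures 1.99 Å (bond order 0.06), H1-C1 measures 1.11 Å (0.88), C4-Se6 measures 2.24 Å (0.64).

Where does the transition state lie? The transition state is reached at 51% of the stretch of the path in which the bonds change. And how does that position read by the bond changes themselves? Judged by how far the bond changes have come at the transition state, 44% on average (under 40% early, over 60% late), the transition state is central; the per cent of the stretch says where it lies on the way, which is another measure.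

How high is the pass at that point? The calculation gives a barrier that comes to 10.9 kcal/mol in electronic energy above the minimum at the reactant end of the path at B3LYP-D3(BJ)/def2-SVP in the gas phase. Beside it we set a barrier that comes to 21.1 kcal/mol in electronic energy above the minimum at the reactant end of the path at ωB97M-V/def2-TZVP//B3LYP-D3(BJ)/def2-SVP in the gas phase.

Now the bonds to H1. Do H1-C1 and H1-O9 change together or one after the other? Along the path H1-C1 and H1-O9 change together. Which of these two has come further at the transition state? H1-C1 and H1-O9 are about equally far along at the transition state. At what point of the stretch does each of them reach the midpoint of its change? H1-O9 reaches half of its change at 53% of the stretch of the path in which the bonds change, and H1-C1 reaches half of its change at 53% of that stretch. And C4-Se6, at what point does it reach the midpoint of its change? C4-Se6 reaches half of its change at 51% of that stretch.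

We return to the same three bonds, H1-O9, H1-C1 and C4-Se6. 75% of the way along the stretch of the path in which the bonds change, the electronic energy at B3LYP-D3(BJ)/def2-SVP in the gas phase lies 0.8 kcal/mol below the minimum at the reactant end of the path; H1-O9 measures 0.99 Å (bond order 0.77), H1-C1 measures 1.78 Å (0.10), C4-Se6 measures 2.76 Å (0.11). The point at 75% of that stretch is not the path's end: its energy stands 9.5 kcal/mol above the minimum at the product end of the path. Over the step as drawn, the calculation finds a -10.3 kcal/mol reaction energy in electronic energy between the minima at the two ends of the path at B3LYP-D3(BJ)/def2-SVP in the gas phase.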